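The bonds to be made in `[CH:8]#[N+:5][CH2-:9].CCO[C:4]1=[CH:3]CCCC1>>CCO[C@@:4]12CCCC[C@@H:3]1[CH2:9][N:5]=[CH:8]2` are C8-C4 and C9-C3; these are two new bonds, and no bond breaks outright. C4-C3, drawn double in `CCO[C:4]1=[CH:3]CCCC1`, drops to a single bond, and C8-N5 drops from a triple to a double bond. The ethoxy group stands on C4 and stays there. C8 is the end of the ylide that bears one hydrogen, and C9 is its methylene end. In the product, C4, C3, C9, N5 and C8 make up a five-membered ring, and C4 and C3 also belong to the six-membered carbocycle that `CCOC1=CCCCC1` brings along.

As drawn, from left to right, this step is a 1,3-dipolar cycloaddition of a nitrile ylide to an alkene.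

The saddle point between these two sides and the minima on both of them were optimised at B3LYP-D3(BJ)/def2-SVP. Every other level in this account is a single point on those geometries. Two things are open. How far does the barrier differ from one level to another? And how high does it stand at each level? A further question waits behind them: what does each level give for the energy of the whole step?

Here the level is B3LYP-D3(BJ)/def2-SVP in the gas phase, energies are told in electronic energy and a barrier is measured from the separated molecules, save where something else is named.

Begin with the differences. For the first of the two single-point levels, with B3LYP-D3(BJ)/def2-SVP as the reference, ωB97M-V/def2-TZVP//B3LYP-D3(BJ)/def2-SVP gives a barrier, counted from the separated molecules, that is 2.9 kcal/mol higher, in electronic energy in the gas phase. For the second, with B3LYP-D3(BJ)/def2-SVP as the reference, ωB97X-D/def2-TZVP//B3LYP-D3(BJ)/def2-SVP gives a barrier, counted from the separated molecules, that is 4.6 kcal/mol higher, in electronic energy in the gas phase.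

Now the barriers themselves, in the same order of levels, with the geometry's own level at the head. The step has a barrier of 13.6 kcal/mol in electronic energy above the separated molecules at B3LYP-D3(BJ)/def2-SVP in the gas phase. The first single-point level assigns the same saddle point a barrier of 16.5 kcal/mol in electronic energy above the separated molecules at ωB97M-V/def2-TZVP//B3LYP-D3(BJ)/def2-SVP in the gas phase. The second assigns it a barrier of 18.2 kcal/mol in electronic energy above the separated molecules at ωB97X-D/def2-TZVP//B3LYP-D3(BJ)/def2-SVP in the gas phase.

The last question concerns the two ends of the step, the product against the starting pair. The geometry's own level assigns the step a reaction energy of -61.7 kcal/mol in electronic energy between the separate, relaxed molecules of the two sides at B3LYP-D3(BJ)/def2-SVP in the gas phase. The first single-point level gives a reaction energy of -68.9 kcal/mol in electronic energy between the separate, relaxed molecules of the two sides at ωB97M-V/def2-TZVP//B3LYP-D3(BJ)/def2-SVP in the gas phase. The second gives a reaction energy of -66.2 kcal/mol in electronic energy between the separate, relaxed molecules of the two sides at ωB97X-D/def2-TZVP//B3LYP-D3(BJ)/def2-SVP in the gas phase.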